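Start with what sits on the reacting atoms. The aldehyde `C[CH:3]=[O:7]` carries a methyl group and a hydrogen on its carbonyl carbon C3, with O7 as the carbonyl oxygen. Its partner `OO[C:4]1([OH:8])O[CH2:5]1` is a three-membered ring made of C4, C5 and one oxygen. C4 bears two further groups, a hydroperoxy group and the hydroxyl group O8-H8, while C5 is a plain methylene. The product `C[CH:3]([OH:7])[CH2:5]O[C:4](OO)=[O:8]` is an open chain. To get there, C3-C5 forms and C5-C4 breaks, so the methylene carbon changes hands from one carbon to another. In the same step O7-H8 forms and O8-H8 breaks, which puts the hydrogen on the former aldehyde oxygen. C4-O8 rises to a double bond and C3-O7 drops to a single bond. The reacting atoms C3, O7, H8, O8, C4 and C5 close a ring of six in the transition state.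

From the structures alone, the forecaster reasoned that handing a methylene carbon from one carbon to another would be the hard part of the job. It reasoned that passing a hydroxyl hydrogen to a carbonyl oxygen should be easy by comparison. The forecaster concluded that the barrier would be high for that reason. The forecaster expected the carbon skeleton to set the pace, with C3-C5 changing before O8-H8. The hydrogen would then follow once the carbon shift had pushed charge onto O7. The forecaster thought that the transition state would therefore come late, with the heavy atoms rearranged and the hydrogen still in transit. It pictured a path that would run in two stages over one transition state.

Two conventions are needed to follow the path. For the energies, energies are given in electronic energy at B3LYP-D3(BJ)/def2-SVP in the gas phase, unless something else is named, and a barrier is counted from the complex of the two partners. For the bonds, charges are IAO charges and bond orders are Wiberg bond orders in the IAO basis.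

Where do the six atoms stand at the reactant end of the stretch? The thing to look at is the gap between the two carbons that are to be joined, and where H8 sits between its two oxygens: at 1% of the stretch of the path in which the bonds change the electronic energy at B3LYP-D3(BJ)/def2-SVP in the gas phase is 12.2 kcal/mol above the complex of the two partners, with C3-C5 at 2.52 Å (bond order 0.04), O7-H8 at 1.55 Å (0.15), C5-C4 at 1.50 Å (0.91), O8-H8 at 1.00 Å (0.71).

How high is the top? The calculation gives a barrier of 30.0 kcal/mol in electronic energy above the complex of the two partners at B3LYP-D3(BJ)/def2-SVP in the gas phase. The same geometries give a barrier of 33.7 kcal/mol in electronic energy above the complex of the two partners at ωB97M-V/def2-TZVP//B3LYP-D3(BJ)/def2-SVP in the gas phase. On the height: the blind forecast of 42.0 kcal/mol for the barrier in electronic energy above the complex of the two partners at B3LYP-D3(BJ)/def2-SVP in the gas phase came out 12.0 kcal/mol too high.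

Where on the path does that top lie? On the position: the blind forecast that the transition state would be late does not hold: judged by how far the bond changes have come, the transition state is central.

Beyond the top, look again at the same four bonds, and above all at which oxygen now has H8 and what is left of the ring bond: at 51% of the stretch of the path in which the bonds change the electronic energy at B3LYP-D3(BJ)/def2-SVP in the gas phase is 18.7 kcal/mol above the complex of the two partners, with C3-C5 at 2.09 Å (bond order 0.65), O7-H8 at 0.98 Å (0.73), C5-C4 at 1.92 Å (0.20), O8-H8 at 1.58 Å (0.13).

Does the path show separate phases for carbon and hydrogen? On its shape: the blind forecast that the path would run in two stages does not hold: the path has a single stage.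

That leaves the sequence of the carbon bond and the hydroxyl bond: the forecast that C3-C5 would change before O8-H8 along the path is one that the numbers lean against: beyond the top they put O8-H8 ahead, though not by enough on every measure for a firm call.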